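`[N:6]1([CH2:5][C@H](N([C@@H]([CH2:2]1)C)C(=O)Nc1c(cccc1)[N+]([O-])=O)C)[C:7]([c:3]1oc2c(cccc2)[cH:4]1)=[O:1]`

The compound has a piperazine at its centre, with an aromatic arm on each nitrogen. One nitrogen bears a urea that leads out to a benzene ring, and that ring carries a nitro group on the carbon beside the point of attachment. The other nitrogen, N6, bears a carbonyl that leads out to a benzofuran, joined through the furan carbon beside the ring oxygen. Here it is: `[N:6]1([CH2:5][C@H](N([C@@H]([CH2:2]1)C)C(=O)Nc1c(cccc1)[N+]([O-])=O)C)[C:7]([c:3]1oc2c(cccc2)[cH:4]1)=[O:1]`. Both ring carbons flanking the urea nitrogen carry a methyl group, and the ring methylenes C2 and C5 flank N6.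

The part that moves is C7-N6, the bond from the carbonyl carbon to the ring. No bond forms or breaks: this is a rotation about the carbon-nitrogen bond of a tertiary amide. On C7 sit O1 and C3, the benzofuran carbon bonded to the furan oxygen and to C4. Both energies and geometries were obtained with OrbMol v2, a neural network potential. The drawing leaves several things open. Which ring carbon faces O1, and does that change? Does N6 stay in one plane with its neighbours as the bond turns? Does C7-N6 stretch on the way up? Does the benzofuran stay put on C7 meanwhile? What does the passage cost, and does the far side sit level with the start?

The side of O1 is held by C5 at the outset and by C2 at the finish. At the outset the torsion O1-C7-N6-C5 is about 5°, at the top 66°, at the finish about 165°. The torsion O1-C7-N6-C2 runs from about -160° at the outset to -67° at the top and to about 5° at the finish. At the top both groups on N6 lean toward O1, one on each face of the carbonyl plane. C7-N6 is 1.36 Å at the outset, 1.43 Å at the top and 1.36 Å at the finish. The total of the bond angles around N6 is 359° at the outset, about 340° at the top and 357° at the finish. The potential imitates ωB97M-V with def2-TZVPD. C7-C3 turns as well on the way, and at the top the departure from flat about C7-C3 comes to about 0°; it is about 25° at the outset and about 20° at the finish. At the outset C7-C3 is 1.49 Å, at the top 1.47 Å, at the finish 1.49 Å.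

The scale is gas-phase electronic energy, from the starting minimum. The molecule must clear a 16.8 kcal/mol barrier. The path started from a single starting conformer. The end lies 1.6 kcal/mol above the start. That leaves 15.2 kcal/mol for the reverse step. Just one of the two ways over the top was computed.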